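Which groups sit on the reacting atoms? The step is drawn as `C1COC(/[CH:2]=[CH:8]\[CH2:7][N:1]=[N+:4]=[N-:9])O1>>C1COC([C@@H:2]([N:9]=[N+:4]=[N-:1])[CH:8]=[CH2:7])O1`. C7 is a methylene carbon that bears the azide group through N1, and the azide chain runs from N1 through N4 to the terminal N9. C7 is joined to C8, and C8 is double-bonded to C2, with C7 and the ring substituent cis on that double bond as drawn. C2 carries a five-membered dioxolane ring, attached through the ring carbon that lies between the two oxygens.

The step drawn here, read from left to right, is a [3,3]-sigmatropic shift of an allylic azide (Winstein rearrangement).

Which bonds change between these atoms? A new bond forms between N9 and C2, and the N1-C7 bond breaks. C7-C8 rises to a double bond, and C8-C2 drops to a single bond.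

What is new in the product? C2 is now a stereocentre that bears the azide group through N9, with N1 as the terminal nitrogen of that chain. C7 is now the methylene end of a vinyl group on C2.

Counted from the reactant at its lowest located minimum: electronic energies, gas phase, geometries from B3LYP-D3(BJ)/def2-SVP throughout. At B3LYP-D3(BJ)/def2-SVP this step's barrier is 25.5 kcal/mol, at ωB97M-V/def2-TZVP 27.3 kcal/mol: a move by +1.8 kcal/mol. Its class, 71 steps computed alike, has a median of +2.5 kcal/mol for that change, with eight of ten from +2.1 kcal/mol to +3.3 kcal/mol: this step lies under the lower end of that span. Take the barrier at B3LYP-D3(BJ)/def2-SVP of a next step computed alike and add the median of its class; the barrier at ωB97M-V/def2-TZVP should lie within 0.8 kcal/mol of that: in the class itself that held for eight of ten or more of the steps. If nothing is added, this step's barrier at B3LYP-D3(BJ)/def2-SVP is 1.8 kcal/mol off the one at ωB97M-V/def2-TZVP; adding the median gives 28.0 kcal/mol and leaves 0.7 kcal/mol: within the allowance; the allowance is the longer of the span's two sides from the median, so a step beyond the end nearer the median can still lie within the allowance. This step does not belong to the 71 steps counted.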